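`C[c:4]1[n:10][cH:8][cH:5][n:1][n:6]1.CS[C:3](C)=[CH2:2]>>CS[C@@:3]1(C)[C@@H:5]2[CH:8]=[N:10][C@@:4](C)([N:6]=[N:1]2)[CH2:2]1`

`C[c:4]1[n:10][cH:8][cH:5][n:1][n:6]1.C[C:3](C)=[CH2:2]>>C[C@:4]12[N:10]=[CH:8][C@H:5]([N:1]=[N:6]1)[C:3](C)(C)[CH2:2]2`

Each of the two reactions drawn here, read from left to right, is a Diels-Alder reaction of an azine with an alkene or allene.

The methylthio member and the methyl member share one azine, a triazine: a six-membered ring of C4, N10, C8, C5, N1 and N6, with a methyl group on C4 and a hydrogen on each of C8 and C5. In each member this ring meets an alkene whose methylene end is C2 and whose other end, C3, bears a methyl group. The same two bonds form in both reactions: C4-C2 and C5-C3. No bond breaks in the drawing. C2-C3 drops to a single bond. In the ring, C4-N6, N1-C5, C4-N10 and C8-C5 drop to single bonds, while N6-N1 and N10-C8 rise to double bonds. The one group that differs is the second substituent on C3: a methylthio group, attached through sulfur, in the methylthio member, and a methyl group in the methyl member. It sits directly on C3, an atom that gains a bond in the reaction. Each product is a bridged bicycle with C4 and C5 as bridgeheads, linked by three two-atom bridges: N6-N1, N10-C8 and C2-C3.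

The two barriers have the same kind of zero: the separated molecules; every barrier below is an electronic energy at B3LYP-D3(BJ)/def2-SVP; at 1.0 kcal/mol or less a gap counts as too close to call; one set of geometries, from the gas phase, serves both media.

The barriers in the gas phase are 18.3 kcal/mol for the methylthio member and 17.6 kcal/mol for the methyl member; at 0.7 kcal/mol apart the two are too close to call.

In a conductor-like polarizable continuum model of acetonitrile the calculation gives 19.0 kcal/mol for the methylthio member and 17.6 kcal/mol for the methyl member: the methyl member has the lower barrier, by 1.4 kcal/mol.

Going from the gas phase to the conductor-like model of acetonitrile, the barrier of the methylthio member moves by +0.7 kcal/mol, that of the methyl member by 0.0 kcal/mol; the gap between the two, counted as the methyl member's barrier less the methylthio member's, changes from -0.7 kcal/mol to -1.4 kcal/mol, by 0.7 kcal/mol.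

Across 406 counted pairs of 314 reactions in this class, by size, the median move is 1.1 kcal/mol for a barrier and 0.7 kcal/mol for a gap, and eight gaps of ten move by 1.4 kcal/mol or less; 254 of the pairs have a gap that is called in the gas phase: in the conductor-like model of acetonitrile the order is kept in 192 of these, turned round in 5 and too close to call in 57; this pair is one of those counted.

Where a further pair of the class comes in, what the gap is in the gas phase serves as the estimate in the conductor-like model of acetonitrile, and eight of ten stay within 1.4 kcal/mol of that; a barrier by itself moves by 1.1 kcal/mol in the median, more than a gap (0.7 kcal/mol) but less than twice as far; what is counted is what the change of medium does to a pair's gap, not the error of the continuum model.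

With 0.7 kcal/mol, the move of this pair's gap lies within the allowance of 1.4 kcal/mol; too close to call in the gas phase, the pair's order is called in the conductor-like model of acetonitrile: the methyl member has the lower barrier.

How often such an estimate holds was counted on some computed cases of the class; for further cases it may hold less often.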